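Let us start with what stands on the board. On the left we have `CC[C:4]1=[CH:8][S:1][C@H:7]1C`, a four-membered ring made of S1, C7, C4 and C8. C7 carries a methyl group and a hydrogen, C4 carries an ethyl group, and C8 carries one hydrogen. The sulfur sits between C7 and C8, and C4 and C8 share the ring's double bond. On the right we have `CC/[C:4]([CH:8]=[S:1])=[CH:7]\C`, an open chain.

As drawn, from left to right, this step is a four-electron ring opening of a 2H-thiete.

What has to change? The one bond that has to break is S1-C7. In the drawing, S1-C8 rises to a double bond, C4-C7 rises to a double bond, and C8-C4 drops to a single bond. How long is S1-C7 at the saddle point? How far have the other three ring bonds moved there? Which way does charge go on the two atoms that part? And how high is the climb, and where does the step end?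

Let us fix our terms: the charges are IAO charges and the bond orders are of Wiberg's kind, in the IAO basis, at B3LYP-D3(BJ)/def2-SVP. The optimised reactant has an S1-C7 distance of 1.89 Å at the reactant end of the path, and the saddle point has an S1-C7 distance of 2.48 Å at the transition state. That same structure has S1-C7 with a bond order of 0.56, and S1-C7 stands at 49% of its change in bond order. Around the rest of the ring we find S1-C8 with a bond order of 1.38, C4-C7 with a bond order of 1.28 and C8-C4 with a bond order of 1.54.

Where does that place the saddle point between the two ends? This is a central transition state. As for the course of the bonds, along the path the bonds change in one stage.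

Now the charges on the parting atoms. At the sulfur end of the bond we have 0.07 e on S1 at the reactant end of the path and -0.09 e on S1 at the transition state. At the carbon end we have -0.13 e on C7 at the reactant end of the path and -0.01 e on C7 at the transition state.

That leaves the energy. What follows is free energy (harmonic, 1 M) at ωB97M-V/def2-TZVP on geometries from B3LYP-D3(BJ)/def2-SVP in the gas phase, with each barrier counted from the minimum at the reactant end of the path, wherever nothing else is named. The calculation gives a barrier of 26.1 kcal/mol in free energy (harmonic, 1 M) above the minimum at the reactant end of the path at ωB97M-V/def2-TZVP//B3LYP-D3(BJ)/def2-SVP in the gas phase. The step closes with a reaction energy that comes to -2.3 kcal/mol in free energy (harmonic, 1 M) between the minima at the two ends of the path at ωB97M-V/def2-TZVP//B3LYP-D3(BJ)/def2-SVP in the gas phase.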